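At the reactant end stand two separate molecules, the diazo compound `C[C:4](C#N)=[N+:9]=[N-:3]` and the thiocarbonyl compound `CC[C:5](C)=[S:2]`. In the diazo compound, C4 carries a methyl group and a cyano group and is double-bonded to N9, the atom with the formal plus charge, and N9 is double-bonded to N3, the atom with the formal minus charge. In the thiocarbonyl compound, C5 carries a methyl group and an ethyl group and is double-bonded to S2. The product as drawn is `CC[C@:5]1(C)[N:3]=[N:9][C@:4](C)(C#N)[S:2]1`, a five-membered ring that runs C5, N3, N9, C4, S2. As drawn, from left to right, this step is a 1,3-dipolar cycloaddition of a diazo compound to a thiocarbonyl group.

Laying the two sides of the drawing next to each other, a chemist can mark up the changes with a pencil. Two bonds form, C4-S2 and N3-C5. C4-N9 drops to a single bond, and S2-C5 drops to a single bond. N3 and N9 stay bonded to each other inside the ring, and the formal charges on them are gone in the product. S2 ends up as the ring atom between C4 and C5. The methyl, ethyl and cyano groups keep their places on their carbons, and C4 and C5 each end up with four different groups. What the drawing leaves open is the energy of the path and the position of the transition state on it.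

The setting, unless another is named: electronic energy, B3LYP-D3(BJ)/def2-SVP, the gas phase, with a barrier measured from the complex of the two partners. Throughout, the charges are IAO charges and the bond orders are of Wiberg's kind, in the IAO basis.

The atoms to watch are C4 and S2 on one side of the ring, N3 and C5 on the other. In the calculation, at 25% of the stretch of the path in which the bonds change, the electronic energy at B3LYP-D3(BJ)/def2-SVP in the gas phase is 10.1 kcal/mol above the complex of the two partners, with C4-S2 at 2.65 Å (bond order 0.13), N3-C5 at 2.38 Å (0.15).

Where does the transition state lie? The transition state is reached at 42% of the stretch of the path in which the bonds change.

How high is the barrier at that point? The calculation gives a 12.4 kcal/mol barrier above the complex of the two partners, in electronic energy at B3LYP-D3(BJ)/def2-SVP in the gas phase, and a second calculation gives a 14.2 kcal/mol barrier above the complex of the two partners, in electronic energy at ωB97M-V/def2-TZVP//B3LYP-D3(BJ)/def2-SVP in the gas phase.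

How far have the bond changes come at the transition state? Judged by how far the bond changes have come at the transition state, 32% on average (under 40% early, over 60% late), the transition state is early; the per cent of the stretch says where it lies on the way, which is another measure.

The path has a single stage.

Now back to the atoms C4 and S2, and N3 and C5. On the computed path, at 98% of the stretch of the path in which the bonds change, the electronic energy at B3LYP-D3(BJ)/def2-SVP in the gas phase is 13.6 kcal/mol below the complex of the two partners, with C4-S2 at 1.99 Å (bond order 0.87), N3-C5 at 1.52 Å (0.94). The path goes on beyond the point at 98% of that stretch: the energy there is still 4.5 kcal/mol above the minimum at the product end of the path. The step has a reaction energy that comes to -18.1 kcal/mol between the minima at the two ends of the path, in electronic energy at B3LYP-D3(BJ)/def2-SVP in the gas phase. This step's reaction energy is better taken from ωB97M-V/def2-TZVP, which on the same geometries gives -26.8 kcal/mol.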